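The reactant side holds one molecule, `C1N[C@H]1[C@H]1CO1`, in which an aziridine ring and an epoxide ring are joined by a single carbon-carbon bond between two stereocentres. The labelled reaction is `C1N[C@H]1[C@@H]1[O:3][CH2:1]1>>C1N[C@H]1[C@@H]1[O+:3]=[C-:1]1.[H][H]`. The methylene carbon of the epoxide gives up both of its hydrogen atoms as dihydrogen: C1-H1a breaks, C1-H1b breaks and H1a-H1b forms. In the calculation, the product end of the path is one complex in which the product molecules lie side by side.

Atom by atom, the IAO charge, at B3LYP-D3(BJ)/def2-SVP, in e at the reactant end of the path, then at the transition state, then at the product end: O3 -0.41, -0.33, -0.21; C1 -0.07, -0.09, 0.02; H1a 0.14, -0.01, -0.01; H1b 0.13, 0.20, 0.01.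

H1a is one of the two hydrogen atoms on the epoxide methylene carbon, geminal to H1b, and among the named atoms H1a has become more negative by 0.15 e on the way to the transition state, more than any other.

Bond by bond, the Wiberg order (IAO basis, at B3LYP-D3(BJ)/def2-SVP) at the reactant end of the path, the transition state, the product end: H1a-H1b 0.00, 0.28, 0.99; C1-H1a 0.95, 0.60, 0.01; C1-H1b 0.94, 0.65, 0.01; C1-O3 0.94, 1.13, 1.51.

H1a-H1b makes up 48% of the stretching of the three forming and breaking bonds in the transition state's imaginary mode (1161i cm-1): the largest share.

H1a is drawn with one bond on either side of the arrow, to the ring carbon in the reactant and to the other hydrogen in the dihydrogen molecule. Added up over the changing bonds that end at one atom, the Wiberg orders at the reactant end of the path, at the transition state and at the product end come to: H1a (H1a-H1b and C1-H1a): 0.95, 0.88, 1.00, at the transition state neither lowest nor highest by as much as 0.10.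

The product is drawn with a double bond between the ring oxygen and the carbon that has given up its hydrogens, with a formal positive charge on oxygen and a formal negative charge on carbon, while the aziridine ring stands unchanged on both sides of the arrow. For this geminal departure of dihydrogen from the epoxide carbon the calculation finds a barrier of 95.4 kcal/mol in electronic energy above the minimum at the reactant end of the path at ωB97M-V/def2-TZVP//B3LYP-D3(BJ)/def2-SVP in the gas phase.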